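Notes to self, one saddle point at three levels. In `N/[N:1]=[CH:4]/[C:6](=O)[CH3:5]` a methyl group, C5, sits on the carbonyl carbon C6; next to C6 stands the CH carbon C4, and C4 carries a double bond to N1, which in turn bears an amino group. The drawn product is `N[N:1]([CH:4]=[C:6]=O)[CH3:5]`. Going through the two drawings atom by atom: the methyl group has moved off C6 and now stands on N1, the amino group has stayed on N1, and C6 still has its oxygen. So C5-N1 forms and C5-C6 breaks. In the same step, C6-C4 rises to a double bond and C4-N1 drops to a single bond. At the saddle point, C5, C6, C4 and N1 form a ring of four atoms. The saddle point and the minima on both sides were optimised at B3LYP-D3(BJ)/def2-SVP, and every other level here is a single point on those structures.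

Open questions: how high does this saddle point lie above the reactant end, what separates the two ends of the path, and how far do these numbers differ from level to level? What follows is electronic energy at B3LYP-D3(BJ)/def2-SVP in the gas phase wherever nothing else is named, with each barrier counted from the minimum at the reactant end of the path. Start with the geometry's own level, where the calculation gives a barrier of 88.9 kcal/mol in electronic energy above the minimum at the reactant end of the path at B3LYP-D3(BJ)/def2-SVP in the gas phase. The two ends of the step come with a reaction energy in electronic energy between the minima at the two ends of the path at B3LYP-D3(BJ)/def2-SVP in the gas phase that comes to 32.7 kcal/mol.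

Next, the level that shares its basis set with the geometry's own level. The single points there yield a barrier of 89.8 kcal/mol in electronic energy above the minimum at the reactant end of the path at B3LYP/def2-SVP//B3LYP-D3(BJ)/def2-SVP in the gas phase. For the two ends of the step there is a reaction energy in electronic energy between the minima at the two ends of the path at B3LYP/def2-SVP//B3LYP-D3(BJ)/def2-SVP in the gas phase that comes to 33.4 kcal/mol. Going from B3LYP-D3(BJ)/def2-SVP to B3LYP/def2-SVP//B3LYP-D3(BJ)/def2-SVP, in electronic energy in the gas phase, moves the barrier, counted from the minimum at the reactant end of the path, by 0.9 kcal/mol, which counts as about the same.

Last, a level with another functional and another basis set, both at once. Its single points yield a barrier of 94.8 kcal/mol in electronic energy above the minimum at the reactant end of the path at M06-2X/def2-TZVP//B3LYP-D3(BJ)/def2-SVP in the gas phase. The two ends of the step come with a reaction energy in electronic energy between the minima at the two ends of the path at M06-2X/def2-TZVP//B3LYP-D3(BJ)/def2-SVP in the gas phase that comes to 29.3 kcal/mol. Going from B3LYP-D3(BJ)/def2-SVP to M06-2X/def2-TZVP//B3LYP-D3(BJ)/def2-SVP, in electronic energy in the gas phase, raises the barrier, counted from the minimum at the reactant end of the path, by 6.0 kcal/mol.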